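Start with what hangs on the reacting atoms, straight off the drawing. The azimine `CC(=O)[N-:1]/[N+:3](C)=[N:6]/C` has three nitrogens in a chain: N1 carries an acetyl group and the formal negative charge, N3 carries a methyl group and the formal positive charge, and N6 carries a methyl group and is double-bonded to N3. The alkene `CO[C:4](C)=[CH2:2]` has two different ends: C4 carries a methoxy group and a methyl group, while C2 is a bare methylene end with two hydrogens. The product `CO[C@:4]1(C)[N:6](C)[N:3](C)[N:1](C(C)=O)[CH2:2]1` is a ring of five atoms, three nitrogens and two carbons, and every bond in that ring is drawn single.

As drawn, from left to right, this step is a 1,3-dipolar cycloaddition of an azimine to an alkene.

Now the step itself, atom by atom. Two bonds form. N6-C4 forms between the methyl-bearing end of the nitrogen chain and the alkene carbon with the methoxy group. N1-C2 forms between the acetyl-bearing end of the chain and the methylene end. N6-N3 drops to a single bond, and C4-C2 drops to a single bond. Nothing is drawn as breaking, and both molecules keep all their atoms.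

Note for later, reading the ring around from C4: N6, N3, N1, C2, and back to C4. The formal charges on N1 and N3 are gone in the drawn product, and all three nitrogens are neutral there. N3 keeps its methyl group and sits between N1 and N6. C4 has no hydrogen in the product: its four neighbours are the methoxy oxygen, the methyl carbon, N6 and C2, and it is drawn as a stereocentre. C2 keeps its two hydrogens and now links N1 to C4. The acetyl group stays on N1 with its carbonyl intact, and the methyl groups on N3, N6 and C4 stay where they are drawn. The transition state of this step has the endo shape. Endo and exo go by the alkene's methyl group here, and not by its ether group.

At B3LYP-D3(BJ)/def2-SVP in the gas phase: electronic energies, counted from the complex of the two partners; a bond's progress is the share made of its change in Wiberg bond order between the path's two ends. 19.5 kcal/mol is the barrier, -25.9 kcal/mol the reaction energy. At the saddle point N6-C4 measures 2.15 Å (bond order 0.36) and N1-C2 measures 2.08 Å (bond order 0.39). 38%: so far, on the mean, the two forming bonds have come at the saddle point; over 45 steps of the class, computed alike, the median is 39%, and the middle eight tenths run from 35% to 41%: this step lies inside that span. Cut in two at their median reaction energy, -26.9 kcal/mol, these steps part so: the more downhill half has its saddle points at a median of 38%, the other half at 40%: in this class the bonds have come less far at the saddle points of the more downhill steps; this step is of the less downhill half. Beside two other classes computed alike, from the most downhill on, each with its median reaction energy and the median of how far the bonds have come at its saddle points: 120 steps of the kind a 1,3-dipolar cycloaddition of an azomethine imine to an alkene: -37.5 kcal/mol, 31%; this step's own class, 45 steps: -26.9 kcal/mol, 39%; 67 steps of the kind a [1,7]-sigmatropic hydrogen shift: -3.7 kcal/mol, 49%.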